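`[CH:8]#[N+:9][CH2-:5].C[C:2]#[C:7]c1ccccc1F>>C[C:2]1=[C:7](c2ccccc2F)[CH:8]=[N:9][CH2:5]1`

`C[C:8]#[N+:9][CH2-:5].C[C:2]#[C:7]c1ccccc1F>>C[C:8]1=[N:9][CH2:5][C:2](C)=[C:7]1c1ccccc1F`

Read from left to right, both reactions drawn here are of one class: each is a 1,3-dipolar cycloaddition of a nitrile ylide to an alkyne.

The single change between the two structures sits on C8 of the ylide: the hydrogen member has a hydrogen there, the methyl member a methyl group. In both ylides C8 is triple-bonded to N9, which carries the formal positive charge, and N9 is joined to C5, a methylene end with the formal negative charge. The alkyne is the same molecule in both reactions: C2 bears a methyl group, and C7 bears a phenyl ring with a fluorine ortho to the alkyne. Two new bonds form, C8-C7 and C5-C2, and no bond breaks. C7-C2, a triple bond in the alkyne, is a double bond in the product. The changed group stands on C8, an atom that gains a bond. Each product is a five-membered ring of four carbons and one nitrogen, with one carbon-carbon double bond, one carbon-nitrogen double bond and one methylene group. The carbon of that carbon-nitrogen double bond carries a hydrogen in the product of the hydrogen member and a methyl group in the product of the methyl member.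

All barriers here are electronic energies in the gas phase; both levels use one set of geometries, optimised at B3LYP-D3(BJ)/def2-SVP; either member's barrier starts from the separated molecules; a gap is called only where it is larger than 1.0 kcal/mol.

The hydrogen member comes to a barrier of 8.7 kcal/mol at B3LYP-D3(BJ)/def2-SVP, the methyl member to one of 5.2 kcal/mol: the methyl member has the lower barrier, by 3.5 kcal/mol.

The barriers at B3LYP-D3(BJ)/def2-TZVP are 10.4 kcal/mol for the hydrogen member and 7.6 kcal/mol for the methyl member: the two lie 2.8 kcal/mol apart, and the methyl member has the lower barrier.

From B3LYP-D3(BJ)/def2-SVP to B3LYP-D3(BJ)/def2-TZVP the hydrogen member's barrier moves by +1.7 kcal/mol and the methyl member's by +2.4 kcal/mol; taken as the methyl member's barrier less the hydrogen member's, the gap is -3.5 kcal/mol at B3LYP-D3(BJ)/def2-SVP and -2.8 kcal/mol at B3LYP-D3(BJ)/def2-TZVP, a move of 0.7 kcal/mol.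

Among 242 counted pairs that 245 reactions of the class form, 1.6 kcal/mol is the median size of a barrier's move and 0.2 kcal/mol that of a gap's; eight of ten gaps move by 0.6 kcal/mol or less; taken over the 167 pairs whose gap is called at B3LYP-D3(BJ)/def2-SVP: the same order at B3LYP-D3(BJ)/def2-TZVP in 149, the other order in none, too close to call in 18; this pair is among those counted.

If a further pair of this class is in question, the estimate of the gap at B3LYP-D3(BJ)/def2-TZVP is the gap at B3LYP-D3(BJ)/def2-SVP, to within 0.6 kcal/mol in eight cases of ten; against a gap's 0.2 kcal/mol, a barrier's own median move is 1.6 kcal/mol: twice as much or more; what is counted is what the change of level does to a pair's gap, not the error of either level.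

This pair's own move of the gap, 0.7 kcal/mol, lies beyond the 0.6 kcal/mol that covers eight cases of ten; the order of the two holds, with the methyl member the lower at B3LYP-D3(BJ)/def2-SVP as at B3LYP-D3(BJ)/def2-TZVP.

How often such an estimate holds was counted on some computed cases of the class; for further cases it may hold less often.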